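`C[C:4]1([N+:1](=[O:6])[O-:5])CCCCC[CH2:3]1`

What has to be known before anything is claimed? Start with the drawing. The ring of the reactant has seven members. C4 in that ring carries a methyl group and a nitro group, attached through N1, whose oxygens are O5 and O6. Its ring neighbour C3 is a methylene carbon, and one of its hydrogens is H3. The step as drawn is `C[C:4]1([N+:1](=[O:6])[O-:5])CCCCC[CH2:3]1>>C[C:4]1=[CH:3]CCCCC1.[N:1](=[O:6])[OH:5]`.

The step drawn here, read from left to right, is a five-centre loss of nitrous acid from a nitroalkane.

Read from the drawing, H3-O5 forms, H3-C3 breaks and C4-N1 breaks, while C3-C4 rises to a double bond. What leaves is nitrous acid, and the ring remains with its new double bond.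

A sceptic now has three questions. How high is the saddle point above the start? Does that height stay put when the kind of energy changes? And from which starting point is it counted?

What follows is electronic energy at ωB97M-V/def2-TZVP on geometries from B3LYP-D3(BJ)/def2-SVP in the gas phase, with each barrier counted from the reactant at its lowest located minimum, wherever nothing else is named.

The bare electronic energy comes first, and here the calculation finds a 43.1 kcal/mol barrier at ωB97M-V/def2-TZVP//B3LYP-D3(BJ)/def2-SVP in the gas phase, in electronic energy, above the reactant at its lowest located minimum. What do the zero-point vibrations do to it? With them included, the count comes to a 37.8 kcal/mol barrier at ωB97M-V/def2-TZVP//B3LYP-D3(BJ)/def2-SVP in the gas phase, in electronic energy with zero-point energy, above the reactant at its lowest located minimum. As a shift, going from electronic energy to electronic energy with zero-point energy at B3LYP-D3(BJ)/def2-SVP in the gas phase lowers the barrier, counted from the reactant at its lowest located minimum, by 5.3 kcal/mol.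

What about enthalpy? The saddle point stands at a 38.2 kcal/mol barrier at ωB97M-V/def2-TZVP//B3LYP-D3(BJ)/def2-SVP in the gas phase, in enthalpy, above the reactant at its lowest located minimum. For the shift, going from electronic energy to enthalpy at B3LYP-D3(BJ)/def2-SVP in the gas phase lowers the barrier, counted from the reactant at its lowest located minimum, by 4.9 kcal/mol.

And free energy, the quantity a chemist asks for next? The harmonic treatment gives a 37.5 kcal/mol barrier at ωB97M-V/def2-TZVP//B3LYP-D3(BJ)/def2-SVP in the gas phase, in free energy (harmonic, 1 atm), above the reactant at its lowest located minimum. Seen as a shift, going from electronic energy to free energy (harmonic, 1 atm) at B3LYP-D3(BJ)/def2-SVP in the gas phase lowers the barrier, counted from the reactant at its lowest located minimum, by 5.6 kcal/mol. How much hangs on the low modes? Their treatment gives a 37.3 kcal/mol barrier at ωB97M-V/def2-TZVP//B3LYP-D3(BJ)/def2-SVP in the gas phase, in free energy (low modes after Grimme, 1 atm), above the reactant at its lowest located minimum.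

One choice remains open. For dissolved species, the standard state of a free energy is the fixed concentration at which each species is taken to be present. On that footing the harmonic treatment stands at a 37.5 kcal/mol barrier at ωB97M-V/def2-TZVP//B3LYP-D3(BJ)/def2-SVP in the gas phase, in free energy (harmonic, 1 M), above the reactant at its lowest located minimum. The low-mode treatment then stands at a 37.3 kcal/mol barrier at ωB97M-V/def2-TZVP//B3LYP-D3(BJ)/def2-SVP in the gas phase, in free energy (low modes after Grimme, 1 M), above the reactant at its lowest located minimum.

Now the starting point has to be examined. So far the count has begun at the reactant in its lowest minimum. The minimum at the reactant end of the path is a starting point of its own, and back in electronic energy the count from there comes to a 41.9 kcal/mol barrier at ωB97M-V/def2-TZVP//B3LYP-D3(BJ)/def2-SVP in the gas phase, in electronic energy, above the minimum at the reactant end of the path.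

Where does the step lead?

The step carries a 12.5 kcal/mol reaction energy at ωB97M-V/def2-TZVP//B3LYP-D3(BJ)/def2-SVP in the gas phase, in electronic energy, between the minima at the two ends of the path.

The path also has a 15.0 kcal/mol reaction energy at B3LYP-D3(BJ)/def2-SVP in the gas phase, in electronic energy, between the minima at the two ends of the path.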